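Read off the structures as drawn, `CC[C:5](=[C:7]=[O:2])[C:4](C)=[O:1]` holds a ketene carbon, C7, bonded to C5, which also bears an ethyl group and the ketone carbon C4, whose oxygen is O1. The methoxy member brings the alkyne `C#COC` to it, and the reaction runs as `CC[C:5](=[C:7]=[O:2])[C:4](C)=[O:1].CO[C:9]#[CH:10]>>CC[c:5]1[c:7](=[O:2])[cH:10][c:9](OC)[o:1][c:4]1C`. The product `CC[c:5]1[c:4](C)[o:1][c:9](OC)[cH:10][c:7]1=[O:2]` holds a six-membered ring. The methyl member brings `[CH:10]#[C:9]C` and differs in that one group. Two bonds form, O1-C9 and C7-C10. The group that is changed stands directly on C9, an atom that gains a bond, and next to C10, the carbon of the second new bond, which bears a hydrogen.

The forecaster reasoned that the oxygen on C9 would polarise the triple bond strongly and make C10 nucleophilic toward C7. The forecaster reasoned that a methyl group on C9 would be a weak donor and would leave positive charge at C9 poorly stabilised. The forecaster expected the methoxy member to have the lower barrier and expected a clear gap between the two.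

Unless something else is named, an energy here is an electronic energy at ωB97M-V/def2-TZVP on geometries from B3LYP-D3(BJ)/def2-SVP in the gas phase, and a barrier is counted from the separated molecules. The blind forecast that the methoxy member would have the lower barrier holds: the barrier in electronic energy above the separated molecules at ωB97M-V/def2-TZVP//B3LYP-D3(BJ)/def2-SVP in the gas phase for the methoxy member, 13.3 kcal/mol, is lower than that for the methyl member, 22.6 kcal/mol. As for the width of the separation, the blind forecast of 6.0 kcal/mol for the gap by which the methoxy member would lie below the other, both barriers taken in electronic energy above the separated molecules at ωB97M-V/def2-TZVP//B3LYP-D3(BJ)/def2-SVP in the gas phase, came out 3.3 kcal/mol too small. In the calculation, the barrier in electronic energy above the separated molecules at ωB97M-V/def2-TZVP//B3LYP-D3(BJ)/def2-SVP in the gas phase of the methyl member lies 9.3 kcal/mol above that of the methoxy member. For comparison, the barrier in electronic energy above the separated molecules at B3LYP-D3(BJ)/def2-SVP in the gas phase for the methoxy member, 7.2 kcal/mol, is lower than that for the methyl member, 16.0 kcal/mol.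

What do the two transition states show, bond by bond? Bond orders are Wiberg bond orders in the IAO basis and charges are IAO charges, at B3LYP-D3(BJ)/def2-SVP. The bond that reaches the atom carrying the group is O1-C9. For this bond, the share of its change in bond order that O1-C9 has made at the transition state of the methyl member, 11%, is larger than that at the transition state of the methoxy member, 3%. At the other forming bond, the share of its change in bond order that C7-C10 has made at the transition state of the methyl member, 35%, is larger than that at the transition state of the methoxy member, 27%. Within each member, at the transition state of the methoxy member, O1-C9 is less advanced than C7-C10, and C7-C10 is further along than O1-C9 at the transition state of the methyl member. The transition state is early in both members. Where the step ends, the reaction energy in electronic energy between the separate, relaxed molecules of the two sides at ωB97M-V/def2-TZVP//B3LYP-D3(BJ)/def2-SVP in the gas phase for the methyl member, -59.6 kcal/mol, is higher than that for the methoxy member, -72.9 kcal/mol.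

Attention then turns to the charges on the reacting atoms. On the atom that carries the group, the charge on C9 at the transition state of the methoxy member, 0.27 e, is more positive than that at the transition state of the methyl member, 0.14 e. At the oxygen bonding to it, the charge on O1 at the transition state of the methoxy member, -0.50 e, is more negative than that at the transition state of the methyl member, -0.47 e. At the ketene carbon, the charge on C7 at the transition state of the methoxy member, 0.43 e, and that at the transition state of the methyl member, 0.42 e, are about the same. At the alkyne carbon bearing the hydrogen, the charge on C10 at the transition state of the methoxy member, -0.32 e, is more negative than that at the transition state of the methyl member, -0.26 e. Does the charge on C10 at the transition state go along with the barrier in this pair?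

In this pair the lower barrier in electronic energy above the separated molecules at ωB97M-V/def2-TZVP//B3LYP-D3(BJ)/def2-SVP in the gas phase goes with the more negative charge on C10 at the transition state.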